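Let us start with what the board shows. The diene `CO[C:1]1=[CH:7]C[CH:6]=[CH:3]1` is a five-membered ring, and its methoxy group sits on C1, an inner carbon of the diene. C1 is double-bonded to C7 and single-bonded to C3, and C3 is double-bonded to C6. The two diene ends, C7 and C6, are each bonded to the ring's methylene carbon. C7 stands right next to the methoxy-bearing carbon, while C6 stands two bonds away from it. The alkyne `[CH:8]#[C:4]C#N` carries a cyano group on C4, and C8 is its terminal carbon, bearing only hydrogen.

Each alkyne carbon has to meet a diene end, and there are two ways to pair them. Path 1 joins C7 to C8 and C6 to C4: `CO[C:1]1=[CH:7]C[CH:6]=[CH:3]1.N#C[C:4]#[CH:8]>>CO[C:1]1=[CH:3][C@H:6]2C[C@@H:7]1[CH:8]=[C:4]2C#N`. It leads to `CO[C:1]1=[CH:3][C@H:6]2C[C@@H:7]1[CH:8]=[C:4]2C#N`. Path 2 joins C7 to C4 and C6 to C8, and it leads to `CO[C:1]1=[CH:3][C@@H:6]2[CH:8]=[C:4](C#N)[C@H:7]1C2`. Two new carbon-carbon bonds form on either path. In both, C7-C1 and C3-C6 drop to a single bond, C1-C3 rises to a double bond, and the alkyne's triple bond becomes a double bond. The paths differ in which alkyne carbon meets which diene end.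

What should we expect from these structures alone? The forecaster reasoned that the oxygen on C1 would push density toward the neighbouring end, C7, and that C6 would be enriched less. It reasoned that the cyano group would make C8 the most electrophilic alkyne carbon. The forecaster expected that a transition state pairing C7 with C8 would be the best matched, and that the bond from C6 to C4 would lag. It thought that charge on C1 would spread onto the oxygen and that charge on C4 would spread into the cyano group. The forecaster argued that path 2 would cross the matched atoms and would lose this push-pull help. The forecaster expected that path 1 would have the lower barrier.

For the energies, barriers are counted from the separated molecules; unless something else is named they are given in electronic energy, in the gas phase, at ωB97M-V/def2-TZVP//B3LYP-D3(BJ)/def2-SVP. The blind forecast that path 1 would have the lower barrier does not hold: the barrier in electronic energy above the separated molecules at ωB97M-V/def2-TZVP//B3LYP-D3(BJ)/def2-SVP in the gas phase on path 2, 16.2 kcal/mol, and that on path 1, 16.3 kcal/mol, are about the same.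

Now we go to the saddle points themselves. By bond order is meant the Wiberg bond order in the IAO basis, at B3LYP-D3(BJ)/def2-SVP. We walk along path 1 to its transition state, where the reacting atoms form a ring of six atoms. The optimised structure has C7-C8 at 2.02 Å and C6-C4 at 2.72 Å at the transition state of path 1. At the transition state of path 1, C7-C8 is further along than C6-C4.

We redraw the board for path 2, again with a ring of six reacting atoms at the transition state. There the calculation finds C7-C4 at 2.42 Å and C6-C8 at 2.09 Å at the transition state of path 2. At the transition state of path 2, C6-C8 is further along than C7-C4.

Let us put the two barriers next to each other. The barrier in electronic energy above the separated molecules at ωB97M-V/def2-TZVP//B3LYP-D3(BJ)/def2-SVP in the gas phase of path 1 and that of path 2 lie 0.1 kcal/mol apart, which counts as about the same. Path 2 and path 1 lie too close to name a winner.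

Where on the way to the products do the two saddle points stand? The transition state is early in both paths. How much bond order has changed by then? The mean share of their change in bond order that the two forming bonds have made at the transition state of path 2, 32%, and that at the transition state of path 1, 29%, are about the same. And how evenly do the two forming bonds move? The synchronicity at the transition state of path 1, 0.52, is smaller than that at the transition state of path 2, 0.75.

Next we look at the two products. The reaction energy in electronic energy between the separate, relaxed molecules of the two sides at ωB97M-V/def2-TZVP//B3LYP-D3(BJ)/def2-SVP in the gas phase on path 2, -40.9 kcal/mol, and that on path 1, -41.2 kcal/mol, are about the same.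

We end on the barriers from the geometry calculations. The barrier in electronic energy above the separated molecules at B3LYP-D3(BJ)/def2-SVP in the gas phase on path 2, 10.0 kcal/mol, and that on path 1, 9.2 kcal/mol, are about the same.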